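Student: When someone quotes the barrier for this azide adding to cyclopropene, which number do they mean?

Tutor: Let us begin with the drawing, `N#Cc1ccc([N:8]=[N+:5]=[N-:1])cc1.C1[CH:9]=[CH:7]1>>N#Cc1ccc([N:8]2[N:5]=[N:1][C@@H:7]3C[C@H:9]23)cc1`. The azide `N#Cc1ccc([N:8]=[N+:5]=[N-:1])cc1` carries its three nitrogens on a benzene ring, and N8 is the one bonded to that ring. A cyano group sits at the opposite end of the ring. The other partner, `[CH:7]1=[CH:9]C1`, is a ring of three carbons whose double bond joins C9 and C7, each bearing one hydrogen, with a methylene group bridging them. In the product N8-C9 forms and N1-C7 forms. C9-C7 drops to a single bond, and so does N5-N8. The reacting atoms form a ring of five atoms at the transition state. In the product as drawn, the small carbon ring stays on and shares an edge with the new ring.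

From the structures alone, the forecaster reasoned that the cyano group would pull electron density from the azide and make it a better acceptor. It thought that the small ring's double bond should be a good donor, and that it would shed ring tension as its carbons turn tetrahedral. The forecaster concluded that the barrier should lie clearly under that of an ordinary alkene with a plain azide. For the reaction energy, it reasoned that trading pi bonds for two new sigma bonds should already release much energy. It expected the change from cyclopropene to cyclopropane to add a further release, and it thought conjugation of the azide with its aryl ring would take a small part back.

Now for the convention: what follows is electronic energy at ωB97M-V/def2-TZVP on geometries from B3LYP-D3(BJ)/def2-SVP in the gas phase wherever nothing else is named, with each barrier counted from the separated molecules. For this saddle point the calculation finds a barrier in electronic energy above the separated molecules at ωB97M-V/def2-TZVP//B3LYP-D3(BJ)/def2-SVP in the gas phase that comes to 13.7 kcal/mol. On the height of the climb, the blind forecast of 11.0 kcal/mol for the barrier in electronic energy above the separated molecules at ωB97M-V/def2-TZVP//B3LYP-D3(BJ)/def2-SVP in the gas phase lies 2.7 kcal/mol under the calculated value. The product side comes out with a reaction energy in electronic energy between the separate, relaxed molecules of the two sides at ωB97M-V/def2-TZVP//B3LYP-D3(BJ)/def2-SVP in the gas phase that comes to -57.5 kcal/mol. The blind forecast of -58.0 kcal/mol for the reaction energy in electronic energy between the separate, relaxed molecules of the two sides at ωB97M-V/def2-TZVP//B3LYP-D3(BJ)/def2-SVP in the gas phase lies 0.5 kcal/mol under the calculated value and counts as a hit.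

That is one answer to your question, and there are others for the same saddle point. Take the starting point of the count. The two partners can form a complex on their way in, and from there the same saddle point shows a barrier in electronic energy above the complex of the two partners at ωB97M-V/def2-TZVP//B3LYP-D3(BJ)/def2-SVP in the gas phase that comes to 17.3 kcal/mol.

Next, the level of theory. Here with the saddle point and the minima on both sides kept as optimised at B3LYP-D3(BJ)/def2-SVP, the barrier in electronic energy above the separated molecules in the gas phase comes to 8.2 kcal/mol at B3LYP-D3(BJ)/def2-SVP, 12.6 kcal/mol at B3LYP/6-31G(d), 6.9 kcal/mol at B3LYP-D3(BJ)/6-31G(d) and 13.7 kcal/mol at ωB97M-V/def2-TZVP. Against the geometry's own level, going from B3LYP-D3(BJ)/def2-SVP to B3LYP/6-31G(d)//B3LYP-D3(BJ)/def2-SVP, in electronic energy in the gas phase, raises the barrier, counted from the separated molecules, by 4.3 kcal/mol. In the other direction, going from B3LYP-D3(BJ)/def2-SVP to B3LYP-D3(BJ)/6-31G(d)//B3LYP-D3(BJ)/def2-SVP, in electronic energy in the gas phase, lowers the barrier, counted from the separated molecules, by 1.3 kcal/mol.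

Finally the medium, with two solvents as examples. For acetonitrile, going from the gas phase to the SMD (solvation model based on density) continuum model of acetonitrile at B3LYP-D3(BJ)/def2-SVP, in electronic energy, moves the barrier, counted from the separated molecules, by 0.0 kcal/mol, which counts as about the same. For toluene, going from the gas phase to the SMD (solvation model based on density) continuum model of toluene at B3LYP-D3(BJ)/def2-SVP, in electronic energy, moves the barrier, counted from the separated molecules, by 0.2 kcal/mol, which counts as about the same.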